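The bonds to be made and broken can be read from `Fc1cccc([C@H:7]2[CH:2]=[CH:3][CH:6]=[CH:5]2)c1>>Fc1cccc([C:7]2=[CH:2][CH:3]=[CH:6][CH2:5]2)c1`.

H7-C5 forms. H7-C7 breaks.

The step drawn here, read from left to right, is a [1,5]-sigmatropic hydrogen shift.

What is the starting molecule? It is a cyclopentadiene, a ring of five carbons in which one saturated carbon, C7, bears the hydrogen H7 and a phenyl ring. That phenyl ring carries a fluorine meta to C7.

How are the other ring atoms arranged? Going round from C7, they are C2, C3, C6 and C5, and each bears one hydrogen. C2-C3 and C6-C5 are the two double bonds of the diene, and C3-C6 is the single bond between them.

Where does H7 end up? On C5, one of the two ring neighbours of C7; C2 is the other.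

What happens to the double bonds? C2-C3 drops to a single bond, and C6-C5 drops to a single bond. C7-C2 rises to a double bond, and C3-C6 rises to a double bond. All five ring carbons take part in these changes, and the fifth ring bond is a single bond on both sides of the reaction.

What is new in the product, `Fc1cccc([C:7]2=[CH:2][CH:3]=[CH:6][CH2:5]2)c1`? C7 now bears the fluorophenyl group and no hydrogen, and it is a doubly bonded ring carbon. C5 is now a methylene carbon, with the former H7 and the hydrogen it bore in the reactant. The ring still has five carbons and two double bonds.

Counted from the reactant at its lowest located minimum; in this class one molecule passes through the saddle point; all at B3LYP-D3(BJ)/def2-SVP, geometries and harmonic frequencies too, as an ideal gas at 298.15 K and 1 atm.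

From electronic to Gibbs free energy a barrier adds three changes: zero-point energy, thermal enthalpy, and entropy times minus the temperature.

This reaction's barrier: 23.1 kcal/mol in electronic energy, 21.3 kcal/mol in free energy; the correction is -1.8 kcal/mol.

610 reactions of the class are counted: their median correction is -1.9 kcal/mol, and four of five run from -2.9 kcal/mol to -1.1 kcal/mol; here it lies inside that range.

For a further reaction of the class: its electronic barrier less 1.9 kcal/mol, margin 1.0 kcal/mol: enough in at least four of five counted reactions.

What the median correction gives here, 21.2 kcal/mol, misses the computed 21.3 kcal/mol by 0.1 kcal/mol: inside the margin.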